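The reactant `O[CH2:5][C@H:3]([C:7]#[CH:6])[CH:9]=[O:1]` is built around one saturated carbon, C3. This atom carries three carbon groups: the hydroxymethyl group through C5, the ethynyl group through C7, and the aldehyde group through C9. The alkyne ends in C6, which bears a hydrogen, and the aldehyde ends in the carbonyl oxygen O1. The product `O[CH2:5][C@H:9]1[O:1][CH:6]=[C:7]=[CH:3]1` is a ring of five atoms, made up of C9, O1, C6, C7 and C3, and the hydroxymethyl group now stands on C9.

Comparing the two drawings gives the list of changes. O1-C6 forms and closes the ring. C5-C9 forms, and C5-C3 breaks, so the hydroxymethyl group moves from C3 to the neighbouring carbon. C3-C7 rises to a double bond, C7-C6 drops to a double bond, and C9-O1 drops to a single bond, so C7 ends as the middle atom of a cumulated pair of double bonds inside the ring. The hydroxyl group on C5 appears unchanged on both sides. The reacting atoms C5, C3, C7, C6, O1 and C9 form a ring of six atoms in the transition state.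

Three questions are open. Does the ring closure at oxygen go along with the shift of C5, or does one of them come earlier on the path? Where on the path does the transition state lie? How high is the barrier?

Two conventions are needed to follow the path. For the energies, barriers are counted from the minimum at the reactant end of the path; unless something else is named they are given in electronic energy, in the gas phase, at B3LYP-D3(BJ)/def2-SVP. For the bonds, charges are IAO charges and bond orders are Wiberg bond orders in the IAO basis.

The midpoint of the bond-changing stretch is a natural place to look at the ring-closing contact and at the two bonds of the migrating carbon side by side. The calculation gives this state of the molecule: 50% into the stretch of the path in which the bonds change, the electronic energy at B3LYP-D3(BJ)/def2-SVP in the gas phase stands at 61.4 kcal/mol above the minimum at the reactant end of the path; C5-C9 is 2.17 Å long (bond order 0.23), O1-C6 is 1.50 Å long (0.83), C5-C3 is 1.89 Å long (0.58).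

On the question of sequence, the calculation finds that along the path O1-C6 changes before C5-C9. For the bond that holds C5 in the reactant, along the path O1-C6 changes before C5-C3.

The position of the saddle point comes next, and the calculation finds that the transition state comes at 64% of the stretch of the path in which the bonds change.

What remains to be seen is where C5 stands between its two carbon partners beyond the saddle point, and what the ring bond at oxygen looks like there. According to the calculation, 74% into the stretch of the path in which the bonds change, the electronic energy at B3LYP-D3(BJ)/def2-SVP in the gas phase stands at 62.3 kcal/mol above the minimum at the reactant end of the path; C5-C9 is 1.90 Å long (bond order 0.59), O1-C6 is 1.42 Å long (1.00), C5-C3 is 2.13 Å long (0.22).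

The height of the saddle point is the last open question. The calculation gives a barrier of 65.0 kcal/mol in electronic energy above the minimum at the reactant end of the path at B3LYP-D3(BJ)/def2-SVP in the gas phase. A single-point evaluation on the same geometry gives a barrier of 63.9 kcal/mol in electronic energy above the minimum at the reactant end of the path at ωB97M-V/def2-TZVP//B3LYP-D3(BJ)/def2-SVP in the gas phase.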